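`CCC(=O)C(C)(C)[c:5]1[n:1][s:9][c:6](=O)[o:8]1>>CCC(=O)C(C)(C)[C:5]#[N+:1][S-:9].O=[C:6]=[O:8]`

`CC(C)(C1OCCO1)[c:5]1[n:1][s:9][c:6](=O)[o:8]1>>CC(C)(C1OCCO1)[C:5]#[N+:1][S-:9].O=[C:6]=[O:8]`

One class holds both reactions shown: taken from left to right as drawn, either one is a loss of carbon dioxide from a 1,3,4-oxathiazol-2-one to a nitrile sulfide.

The single change between the two structures is one group: a propanoyl group in the propanoyl member, a 1,3-dioxolan-2-yl group in the 1,3-dioxolan-2-yl member. On the left-hand side of each reaction stands one molecule, built on a five-membered ring. The ring atoms are C5, N1, S9, C6 and O8, and C6 also carries a carbonyl oxygen outside the ring. On the right-hand side stand two molecules. One is the nitrile sulfide, a chain in which C5 is triply bonded to a positively charged N1, with a negatively charged S9 at its end. The other is carbon dioxide, made of C6, O8 and the carbonyl oxygen. In both reactions C5-O8 breaks and S9-C6 breaks. C5-N1 is a triple bond on the right-hand side, and C6-O8 rises to a double bond. The changed group is bonded to a carbon that also bears two methyl groups, and that carbon is bonded to C5. On the left-hand side C5 is a ring atom, on the right-hand side the nitrile carbon; on both sides the group sits further off, with that one carbon between it and C5.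

The level B3LYP-D3(BJ)/def2-SVP and the gas phase are common to the four reaction energies; both reaction energies are defined alike: the difference between the separate, relaxed molecules of the two sides, with the left-hand side subtracted; the same structures, optimised at B3LYP-D3(BJ)/def2-SVP, are used for both kinds of energy, and the harmonic frequencies come from that level; reaction energies are ranked with their signs, the more negative being the lower, and not ranked at 1.0 kcal/mol or less apart; the zero-point-corrected energy of a molecule is its electronic energy together with what its harmonic vibrations hold at absolute zero.

The propanoyl member has a reaction energy of 16.4 kcal/mol in electronic energy, the 1,3-dioxolan-2-yl member one of 14.2 kcal/mol, so that the 1,3-dioxolan-2-yl member lies 2.2 kcal/mol lower.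

The reaction energies in the zero-point-corrected energy are 13.7 kcal/mol (the propanoyl member) and 11.7 kcal/mol (the 1,3-dioxolan-2-yl member); the two differ by 2.0 kcal/mol, with the 1,3-dioxolan-2-yl member the lower.

The 1,3-dioxolan-2-yl member's reaction energy less the propanoyl member's equals the energy of an exchange on paper, in which the 1,3-dioxolan-2-yl member's reaction runs forwards and the propanoyl member's backwards.

Between electronic energy and the zero-point-corrected energy the shifts in reaction energy are -2.7 kcal/mol for the propanoyl member, -2.5 kcal/mol for the 1,3-dioxolan-2-yl member; that takes the difference from -2.2 kcal/mol to -2.0 kcal/mol: a change of 0.2 kcal/mol.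

For 189 pairs from 157 reactions of the class, by size, reaction energies shift by 2.5 kcal/mol in the median and differences change by 0.1 kcal/mol; eight in ten differences change by no more than 0.1 kcal/mol; 50 pairs can be ranked in electronic energy, and in the zero-point-corrected energy the ranking is unchanged in 48, reversed in none and lost, as too close, in 2; that count includes this pair.

On a further pair from this class, the difference in electronic energy serves as the estimate in the zero-point-corrected energy, to within 0.1 kcal/mol eight times out of ten; the ranking is kept in 48 of 50 ranked pairs; for a single reaction energy the median shift is 2.5 kcal/mol, two times the difference's 0.1 kcal/mol or more; the counts compare one setting with the other and give no verdict on the harmonic treatment.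

Held against that rule, this pair's difference changes by 0.2 kcal/mol, outside the rule's 0.1 kcal/mol; in electronic energy as in the zero-point-corrected energy, the lower reaction energy belongs to the 1,3-dioxolan-2-yl member.

How often such an estimate holds was counted on some computed cases of the class; for further cases it may hold less often.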